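I start with the bonds in `[CH2:7]=[N+:2]=[N-:6].C[C:5](C)=[CH:4]C1CCC1>>C[C:5]1(C)[CH2:7][N:2]=[N:6][C@@H:4]1C1CCC1`. C7-C5 forms and N6-C4 forms. C7-N2 drops to a single bond, and C5-C4 drops to a single bond. The step drawn here, read from left to right, is a 1,3-dipolar cycloaddition of a diazo compound to an alkene.

Now I read the two partners. C7 is the methylene end of the diazo compound, and N6 is its terminal nitrogen. C5 carries two methyl groups. C4 carries one hydrogen and a four-membered carbon ring. The product keeps those groups in place, and C4 is a stereocentre as drawn. The new ring in the product holds five atoms: C5, C7, N2, N6 and C4.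

At the saddle point the reacting atoms form a ring of five atoms. I take that saddle point and the minima on both sides as optimised at B3LYP-D3(BJ)/def2-SVP. Every other level is a single point on those same structures. Two questions stand open. How high is the barrier at each level? How large is the reaction energy at each level?

Here the level is B3LYP-D3(BJ)/def2-SVP in the gas phase, energies are told in electronic energy and a barrier is measured from the separated molecules, save where something else is named. My starting number is a 15.9 kcal/mol barrier above the separated molecules, in electronic energy at B3LYP-D3(BJ)/def2-SVP in the gas phase. I turn to the single points, and the calculation yields a 22.7 kcal/mol barrier above the separated molecules, in electronic energy at B3LYP/6-31G(d)//B3LYP-D3(BJ)/def2-SVP in the gas phase. The next one brings a 14.5 kcal/mol barrier above the separated molecules, in electronic energy at B3LYP-D3(BJ)/6-31G(d)//B3LYP-D3(BJ)/def2-SVP in the gas phase. The remaining one comes to a 19.4 kcal/mol barrier above the separated molecules, in electronic energy at ωB97X-D/6-311+G(d,p)//B3LYP-D3(BJ)/def2-SVP in the gas phase.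

Now the reaction energies, in the same order. I begin by writing down a reaction energy that comes to -32.7 kcal/mol between the separate, relaxed molecules of the two sides, in electronic energy at B3LYP-D3(BJ)/def2-SVP in the gas phase. Next stands a reaction energy that comes to -27.8 kcal/mol between the separate, relaxed molecules of the two sides, in electronic energy at B3LYP/6-31G(d)//B3LYP-D3(BJ)/def2-SVP in the gas phase. Then I note a reaction energy that comes to -36.2 kcal/mol between the separate, relaxed molecules of the two sides, in electronic energy at B3LYP-D3(BJ)/6-31G(d)//B3LYP-D3(BJ)/def2-SVP in the gas phase. The remaining entry is a reaction energy that comes to -39.1 kcal/mol between the separate, relaxed molecules of the two sides, in electronic energy at ωB97X-D/6-311+G(d,p)//B3LYP-D3(BJ)/def2-SVP in the gas phase.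

How far does each single-point barrier lie from the one at the geometry's own level? I keep the same order of levels. Going from B3LYP-D3(BJ)/def2-SVP to B3LYP/6-31G(d)//B3LYP-D3(BJ)/def2-SVP, in electronic energy in the gas phase, raises the barrier, counted from the separated molecules, by 6.8 kcal/mol. Then, going from B3LYP-D3(BJ)/def2-SVP to B3LYP-D3(BJ)/6-31G(d)//B3LYP-D3(BJ)/def2-SVP, in electronic energy in the gas phase, lowers the barrier, counted from the separated molecules, by 1.4 kcal/mol. And for the remaining level, going from B3LYP-D3(BJ)/def2-SVP to ωB97X-D/6-311+G(d,p)//B3LYP-D3(BJ)/def2-SVP, in electronic energy in the gas phase, raises the barrier, counted from the separated molecules, by 3.5 kcal/mol.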